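`N#CC/[CH:4]=[S+:8]/[O-:9].C[C:1]#[C:7]c1ccoc1>>C[C:1]1=[C:7](c2ccoc2)[C@@H:4](CC#N)[S:8][O:9]1`

`N#CC/[CH:4]=[S+:8]/[O-:9].C[C:1]#[C:7]Br>>C[C:1]1=[C:7](Br)[C@H:4](CC#N)[S:8][O:9]1`

Each of the two reactions drawn here, read from left to right, is a 1,3-dipolar cycloaddition of a sulfine (a thiocarbonyl oxide) to an alkyne.

The 3-furyl member and the bromo member start from the same sulfine. Its carbon, C4, carries one hydrogen and a cyanomethyl group and is double-bonded to the sulfur S8. S8 in turn carries the oxygen O9, with a positive charge drawn on S8 and a negative one on O9. Both alkynes also have a methyl group on C1, the alkyne carbon across the triple bond from C7. The bond changes are the same in the two members. C4-C7 forms, joining the sulfine carbon to one alkyne carbon, and O9-C1 forms, joining the sulfine oxygen to the other. Nothing is drawn as breaking outright: C4-S8 drops to a single bond, and C7-C1 goes from triple to double. The one group that changes stands directly on C7, an atom that gains a bond: a furan ring attached through a ring carbon in the 3-furyl member, a bromine atom in the bromo member. Each product is a neutral five-membered ring of C1, C7, C4, S8 and O9, with its double bond between C1 and C7 and the cyanomethyl group on C4.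

The barriers are given in electronic energy, all of them at B3LYP-D3(BJ)/def2-SVP; a gap is called only where it is larger than 1.0 kcal/mol; no structure is optimised anew in the solvent model: the geometries are the gas-phase ones; the zero of both barriers is the separated molecules.

In the gas phase one finds a barrier of 9.5 kcal/mol for the 3-furyl member and of 8.3 kcal/mol for the bromo member: the bromo member has the lower barrier, by 1.2 kcal/mol.

In a conductor-like polarizable continuum model of acetonitrile, the 3-furyl member has a barrier of 13.9 kcal/mol and the bromo member one of 12.3 kcal/mol; the bromo member's is the lower by 1.6 kcal/mol.

Going from the gas phase to the conductor-like model of acetonitrile, the barrier of the 3-furyl member moves by +4.4 kcal/mol, that of the bromo member by +4.0 kcal/mol; with its sign, as the bromo member's barrier less the 3-furyl member's, the gap reads -1.2 kcal/mol and then -1.6 kcal/mol: a move of 0.4 kcal/mol.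

Among 613 counted pairs that 496 reactions of the class form, barriers move by 3.1 kcal/mol in the median, gaps by 0.4 kcal/mol, each taken without its sign; in eight of ten pairs the gap moves by 1.0 kcal/mol at most; of the 310 pairs with a called gap in the gas phase the order is the same in the conductor-like model of acetonitrile for 245, the other way round for 1 and too close to call for 64; this pair is one of those counted.

When a further pair of the class is taken up, the gap in the conductor-like model of acetonitrile is usually found within 1.0 kcal/mol of the gap in the gas phase; a single barrier is another matter: its median move, 3.1 kcal/mol, is at least twice the gap's, 0.4 kcal/mol; these numbers are on the change of medium alone, not on how true the continuum model is.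

Worked on this pair: a move of 0.4 kcal/mol, within the allowance of 1.0 kcal/mol; the order of the two holds, with the bromo member the lower in the gas phase as in the conductor-like model of acetonitrile.

How often such an estimate holds was counted on some computed cases of the class; for further cases it may hold less often.

The def2-SVP basis is too small for the bonds of oxidised sulfur. On the same geometries the more reliable ωB97M-V/def2-TZVP gives gas-phase barriers of 19.5 kcal/mol for the 3-furyl member and 18.8 kcal/mol for the bromo member.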